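Here is today's case, and keep your eye on the labels: `c1c(/[CH:2]=[CH:7]/C(N2CCN(C(=O)C(C)(C)C)C2=O)=O)cc(cc1)F.[cH:1]1[cH:6][cH:8]o[cH:9]1>>C1CN(C(=O)N1C([C@@H:7]1[C@@H:2](c2cc(F)ccc2)[C@H:9]2O[C@@H:8]1[CH:6]=[CH:1]2)=O)C(=O)C(C)(C)C`.

The forecaster thought furan a poor diene, because reaction would sacrifice the stabilisation of its ring. The forecaster saw the structures, the bonds that change, the method and the questions, and no number. How would you weigh the other partner? The forecaster judged the double bond of the imide to be only moderately activated. It reasoned that the imide carbonyl would withdraw electrons, but that the aryl group on C2 would conjugate with the double bond. It expected that conjugation to be lost at the transition state. It expected the meta fluorine to have only a small electron-withdrawing effect. The forecaster inferred a figure for the barrier from these points.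

And the two forming bonds? The forecaster argued that the double bond would be polarised with C2 as its electrophilic site. It reasoned that the alpha carbons of furan would carry the largest frontier orbital coefficient, so C9 should attack C2 first. It expected negative charge to gather at C7 in an enolate-like unit beside the imide carbonyl. The forecaster concluded that C2-C9 should be the shorter forming bond and that C7-C8 should lag clearly behind.

What can you read off the drawings yourself? In the substrate, C7 and C2 share a double bond, with the imide carbonyl on C7 and the fluorinated aryl ring on C2. In the furan, one oxygen closes the ring with C9, C1, C6 and C8. In the product, C2-C9 and C7-C8 are new bonds, C1-C6 has risen to a double bond, C7-C2, C9-C1 and C6-C8 have dropped to single bonds, and the oxygen bridges C9 and C8.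

Now you can turn to the calculation.

Read left to right, the step is a Diels-Alder reaction.

Structures and energies were taken from OrbMol v2, a neural network potential. The potential was fitted to ωB97M-V/def2-TZVPD. A small network taught on related steps at the potential's target DFT level corrected geometries and energies alike.

Counting starts at the complex of the two partners, with gas-phase electronic energy.

How high is the climb? The calculation arrives at a 25.8 kcal/mol barrier. On the barrier, the blind forecast of 27.0 kcal/mol for the barrier proved 1.2 kcal/mol too high. And the energy of the whole step? Here you have a reaction energy that comes to -9.7 kcal/mol, from start to end of the path. One conformer and arrangement of the partners was followed, and a lower one may exist.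

Next, look at the bonds themselves. GFN2-xTB yielded charges and Wiberg bond orders. How far have they come at the transition state? Take the two new bonds: a bond order of 0.38 for C2-C9 in the transition structure and a bond order of 0.34 for C7-C8. The old double bond of the substrate stands at a bond order of 1.41 for C7-C2. Around the furan ring you find a bond order of 1.30 for C9-C1, a bond order of 1.55 for C1-C6 and a bond order of 1.31 for C6-C8.

What about distances? For scale, take C2-C9 at 1.57 Å at the product end of the path and C7-C8 at 1.55 Å at the path's end. Now go to the saddle point, where the computed structure has C2-C9 at 2.08 Å at the saddle. The forecast of 2.05 Å for C2-C9 came out 0.03 Å too short. The partner bond in that structure shows C7-C8 measuring 2.14 Å at the saddle point. The forecast of 2.38 Å for C7-C8 lay 0.24 Å too long. The carbonyl group on the alkene lies under the diene (endo), and the other approach is not told here.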